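I start with what is drawn. The hydrogen member is `O[c:6]1[n:2]o[cH:4][cH:8]1`, the hydroxymethyl member is `OC[c:4]1o[n:2][c:6](O)[cH:8]1`. Both are five-membered rings with a hydroxyl group on C6. N2 and C4 each sit next to the ring oxygen, on opposite sides of it. C8 lies between C4 and C6.

What has to happen? The products are `O[C:6]1=[CH:8][CH:4]2O[N:2]12` and `OC[C:4]12O[N:2]1[C:6](O)=[CH:8]2`. C4-N2 forms across the ring. That gives a three-membered ring of C4, N2 and the oxygen, fused to a four-membered ring.

Where is the change? It sits on C4 itself, an atom that takes on a new bond. One ring carries a hydrogen there, the other a hydroxymethyl group. Nothing else differs.

Now the expectation from the structures alone. The forecaster reasoned that C4 goes from a trigonal ring carbon to a saturated carbon shared by two small rings. It reasoned that C4 would feel some electron demand while its new bond is only partly made. The forecaster thought that the carbon side chain would ease that demand as a weak donor, and that such a group should sit more comfortably on the saturated junction carbon than hydrogen would. The side-chain hydroxyl was thought to be too remote to count. The forecaster argued that the main cost of collapsing the ring would be the same for both. It therefore expected the hydroxymethyl member to have the lower barrier, with only a narrow gap.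

I fix the convention before any energy: barriers are counted from the minimum at the reactant end of the path; unless something else is named they are given in electronic energy, in the gas phase, at ωB97M-V/def2-TZVP//B3LYP-D3(BJ)/def2-SVP. On the order of the two members, the blind forecast that the hydroxymethyl member would have the lower barrier holds: the barrier in electronic energy above the minimum at the reactant end of the path at ωB97M-V/def2-TZVP//B3LYP-D3(BJ)/def2-SVP in the gas phase for the hydrogen member, 93.1 kcal/mol, is higher than that for the hydroxymethyl member, 86.8 kcal/mol. I commit to the difference next: the barrier in electronic energy above the minimum at the reactant end of the path at ωB97M-V/def2-TZVP//B3LYP-D3(BJ)/def2-SVP in the gas phase of the hydroxymethyl member lies 6.3 kcal/mol below that of the hydrogen member. As for its size, the blind forecast of 1.5 kcal/mol for the gap by which the hydroxymethyl member would lie below the other, both barriers taken in electronic energy above the minimum at the reactant end of the path at ωB97M-V/def2-TZVP//B3LYP-D3(BJ)/def2-SVP in the gas phase, came out 4.8 kcal/mol too small.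

Now I look at the transition states. One definition is needed: by bond order is meant the Wiberg bond order in the IAO basis, at B3LYP-D3(BJ)/def2-SVP. The group stands on C4. The bond I ask about is C4-N2. How far has it come in each member? In the calculation, the share of its change in bond order that C4-N2 has made at the transition state of the hydrogen member, 36%, and that at the transition state of the hydroxymethyl member, 37%, are about the same. On the position along the path, the transition state is early in both members.

Where does the step end? For the two end points, the reaction energy in electronic energy between the minima at the two ends of the path at ωB97M-V/def2-TZVP//B3LYP-D3(BJ)/def2-SVP in the gas phase for the hydrogen member, 68.7 kcal/mol, is higher than that for the hydroxymethyl member, 66.5 kcal/mol.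

I close with the geometry's own level. There the calculation has a 96.8 kcal/mol barrier in electronic energy above the minimum at the reactant end of the path at B3LYP-D3(BJ)/def2-SVP in the gas phase for the hydrogen member. Beside it stands a 90.6 kcal/mol barrier in electronic energy above the minimum at the reactant end of the path at B3LYP-D3(BJ)/def2-SVP in the gas phase for the hydroxymethyl member.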